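`N[NH:8][O:1][C:9](=O)O`

Both reactants carry the same chain: an amino group on N8, a hydrogen H8 on N8, the oxygen O1 bonded to N8, and the carbonyl carbon C9 bonded to O1. The one thing that varies is the second group on C9. In the hydroxy member, `NNOC(=O)O`, it is a hydroxy group; in the hydrogen member, `NNOC=O`, it is a plain hydrogen. The labelled reaction of the hydroxy member is `N[NH:8][O:1][C:9](=O)O>>O=[CH:9]O.N[N:8]=[O:1]`, and that of the hydrogen member is `N[NH:8][O:1][CH:9]=O>>O=[CH2:9].N[N:8]=[O:1]`. In the products the C9-H8 bond forms, the N8-H8 bond breaks and the C9-O1 bond breaks. The changed group therefore sits directly on an atom that takes on one bond and gives up another. The four reacting atoms N8, H8, C9 and O1 form a ring of four atoms at the transition state.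

The forecaster reasoned that a hydroxy group on C9 feeds its lone pair into the carbonyl group and stabilises the reactant. It reasoned that C9 would bend out of its flat arrangement at the saddle point, and that this stabilisation would largely be given up there. The forecaster argued that the same donation should leave C9 a poorer acceptor for the incoming hydrogen. From this the forecaster expected the hydrogen member to have the lower barrier.

A word on the energies: unless something else is named, an energy here is an electronic energy at B3LYP-D3/TZVP in the gas phase, and a barrier is counted from the reactant as the data set optimised it on its own. The energies are the RGD1 data set's own, at B3LYP-D3/TZVP; the set assigned each saddle point to its reaction with a trained classifier and reports no path followed from any of them at a DFT level; bond orders and charges are ours, at B3LYP-D3(BJ)/def2-SVP on the data set's geometries. On which member comes out below: the blind forecast that the hydrogen member would have the lower barrier holds: the barrier in electronic energy at B3LYP-D3/TZVP in the gas phase (above the reactant as the data set optimised it on its own) for the hydrogen member, 70.2 kcal/mol, is lower than that for the hydroxy member, 81.1 kcal/mol. As for the size of the difference, the blind forecast of 3.0 kcal/mol for the gap by which the hydrogen member would lie below the other, both barriers taken in electronic energy at B3LYP-D3/TZVP in the gas phase (above the reactant as the data set optimised it on its own), came out 7.9 kcal/mol too small. Set side by side, the barrier in electronic energy at B3LYP-D3/TZVP in the gas phase (above the reactant as the data set optimised it on its own) of the hydroxy member lies 10.9 kcal/mol above that of the hydrogen member.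

Now the two saddle points, bond by bond. The group stands on C9. The bond to ask about at once is C9-H8: C9-H8 at the transition state of the hydrogen member, 1.29 Å, is longer than that bond at the transition state of the hydroxy member, 1.25 Å. The other bond at C9 is the one to oxygen, where C9-O1 at the transition state of the hydroxy member, 1.51 Å, is shorter than that bond at the transition state of the hydrogen member, 1.55 Å. The optimised saddle point of the hydroxy member has lengths of 1.25 Å for C9-H8 and 1.59 Å for N8-H8 and 1.51 Å for C9-O1 at the transition state of the hydroxy member.

For how far each bond has changed, a definition is needed: by bond order is meant the Wiberg bond order in the IAO basis, at B3LYP-D3(BJ)/def2-SVP on the data set's geometries. Within the hydroxy member, at the transition state of the hydroxy member, C9-O1 is less advanced than C9-H8, and N8-H8 is further along than C9-O1 at the transition state of the hydroxy member. Within the hydrogen member, at the transition state of the hydrogen member, C9-H8 is further along than C9-O1, and at the transition state of the hydrogen member, N8-H8 is further along than C9-O1. Averaged over the bonds, the mean share of their change in bond order that the three forming and breaking bonds have made at the transition state of the hydrogen member, 53%, and that at the transition state of the hydroxy member, 56%, are about the same, and the transition state is central in both members. On how evenly the bonds change, the synchronicity at the transition state of the hydroxy member, 0.80, is smaller than that at the transition state of the hydrogen member, 0.87.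

The product sides differ as well: the reaction energy in electronic energy at B3LYP-D3/TZVP in the gas phase (between the molecules of the two sides, each as the data set optimised it on its own) for the hydroxy member, 14.7 kcal/mol, is lower than that for the hydrogen member, 21.3 kcal/mol.

That leaves the bond from nitrogen to the migrating hydrogen, where the computed structures say that N8-H8 at the transition state of the hydroxy member, 1.59 Å, is longer than that bond at the transition state of the hydrogen member, 1.50 Å. How does this distance go with the barrier in the two members?

In this pair the lower barrier in electronic energy at B3LYP-D3/TZVP in the gas phase goes with the shorter N8-H8 distance at the transition state.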